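`[CH:8]#[N+:6][NH-:5].C/[CH:9]=[CH:1]\C1CCC1`

One partner is a chain of three heavy atoms: C8 carries a hydrogen, N6 carries the formal plus charge and no substituent, and N5 carries a hydrogen and the formal minus charge. The other partner is an alkene with different groups at its two ends: C9 carries a methyl group, C1 carries a cyclobutyl ring, and the two groups are cis across C9-C1. The step as drawn is `[CH:8]#[N+:6][NH-:5].C/[CH:9]=[CH:1]\C1CCC1>>C[C@H:9]1[CH:8]=[N:6][NH:5][C@H:1]1C1CCC1`.

The step drawn here, read from left to right, is a 1,3-dipolar cycloaddition of a nitrile imine to an alkene.

Reading the labels, C8-C9 and N5-C1 are the two bonds that form. The methyl end of the alkene therefore ends up joined to the carbon of the chain, and the cyclobutyl end to the nitrogen that keeps its hydrogen. C9-C1 drops to a single bond. C8-N6 is drawn triple on the left and double on the right. The product has a five-membered ring made of C9, C8, N6, N5 and C1, and it carries no formal charges.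

At the saddle point the reacting atoms form a ring of five atoms. That saddle point and the minima on both sides were optimised at B3LYP-D3(BJ)/def2-SVP, and each other level here is a single point on those geometries. So what is open? How high is the barrier at each level? How large is the reaction energy at each?

Unless the sentence names something else, read every energy as electronic energy at B3LYP-D3(BJ)/def2-SVP in the gas phase and every barrier as measured from the separated molecules. The calculation gives this step a barrier that comes to 5.2 kcal/mol in electronic energy above the separated molecules at B3LYP-D3(BJ)/def2-SVP in the gas phase. The first single point, on the same structures, gives a barrier that comes to 6.6 kcal/mol in electronic energy above the separated molecules at M06-2X/6-31G(d)//B3LYP-D3(BJ)/def2-SVP in the gas phase. The second one puts the step at a barrier that comes to 8.8 kcal/mol in electronic energy above the separated molecules at ωB97M-V/def2-TZVP//B3LYP-D3(BJ)/def2-SVP in the gas phase.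

Now the two ends of the step, with the levels in the same order. Product against reactants, the calculation has a reaction energy of -62.6 kcal/mol in electronic energy between the separate, relaxed molecules of the two sides at B3LYP-D3(BJ)/def2-SVP in the gas phase. The first single point assigns the step a reaction energy of -72.5 kcal/mol in electronic energy between the separate, relaxed molecules of the two sides at M06-2X/6-31G(d)//B3LYP-D3(BJ)/def2-SVP in the gas phase. The second assigns it a reaction energy of -68.0 kcal/mol in electronic energy between the separate, relaxed molecules of the two sides at ωB97M-V/def2-TZVP//B3LYP-D3(BJ)/def2-SVP in the gas phase.

Back to the barrier, one single point at a time, each against the level of the geometry. Set against B3LYP-D3(BJ)/def2-SVP, M06-2X/6-31G(d)//B3LYP-D3(BJ)/def2-SVP raises the barrier, counted from the separated molecules, by 1.4 kcal/mol; both barriers are in electronic energy in the gas phase. Then the remaining level. Set against B3LYP-D3(BJ)/def2-SVP, ωB97M-V/def2-TZVP//B3LYP-D3(BJ)/def2-SVP raises the barrier, counted from the separated molecules, by 3.6 kcal/mol; both barriers are in electronic energy in the gas phase.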